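`C/[N+:2]([CH2-:6])=[CH:1]\C#N.CC(C)(C)[CH:4]=[CH2:9]`

Two carbon-carbon bonds have to be made in this reaction, C1-C4 and C6-C9, and no bond of the drawn structures has to be broken outright. The first partner is `C/[N+:2]([CH2-:6])=[CH:1]\C#N`. Its nitrogen N2 carries a formal positive charge, a methyl group and two carbon neighbours. One of them is the methylene carbon C6, drawn with a formal negative charge. The other is C1, drawn with a double bond to N2 and bearing the cyano group. The second partner is the alkene `CC(C)(C)[CH:4]=[CH2:9]`, in which C4 bears the tert-butyl group and C9 is the unsubstituted methylene end. In the product `CC(C)(C)[C@H:4]1[C@H:1](C#N)[N:2](C)[CH2:6][CH2:9]1` the substituted carbon of each partner is linked to the substituted carbon of the other, and the two methylene carbons are linked to one another. The atoms C1, N2, C6, C9 and C4 thus make up a saturated ring of five members, with the cyano and tert-butyl groups on neighbouring ring carbons. Within the alkene, C4-C9 drops to a single bond, as does C1-N2 within the first partner. The arrangement of the two partners at the transition state is exo.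

Several things are open. How long are the two new contacts at the beginning of the stretch of the path in which the bonds change, and what has been paid in energy there? Where on that stretch does the transition state lie? How long are C1-C4 and C6-C9 at that place, and how high is the barrier?

Two conventions are needed for the walk along the path. For the energies, barriers are counted from the complex of the two partners; unless something else is named they are given in electronic energy, in the gas phase, at B3LYP-D3(BJ)/def2-SVP. For the degree of bonding, the bond orders are of Wiberg's kind, in the IAO basis.

The place to look at the reactant end is the pair of gaps between the carbon ends of the first partner and the two alkene carbons. According to the calculation, 3% into the stretch of the path in which the bonds change, the electronic energy at B3LYP-D3(BJ)/def2-SVP in the gas phase stands at 1.9 kcal/mol above the complex of the two partners; C1-C4 is 2.93 Å long (bond order 0.05), C6-C9 is 2.83 Å long (0.07).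

The next thing to find is the top of the energy profile, and the same two contacts are to be read there. On this path the transition state lies at 40% of the stretch of the path in which the bonds change. At the saddle point, 40% into the stretch of the path in which the bonds change, the electronic energy at B3LYP-D3(BJ)/def2-SVP in the gas phase stands at 5.3 kcal/mol above the complex of the two partners; C1-C4 is 2.55 Å long (bond order 0.22), C6-C9 is 2.32 Å long (0.31). On the manner of the bond changes, along the path the bonds change in one stage.

What remains is the height of the barrier itself. The optimised structures yield a barrier in electronic energy above the complex of the two partners at B3LYP-D3(BJ)/def2-SVP in the gas phase that comes to 5.3 kcal/mol. A single-point energy on the same geometries gives a barrier in electronic energy above the complex of the two partners at ωB97M-V/def2-TZVP//B3LYP-D3(BJ)/def2-SVP in the gas phase that comes to 7.5 kcal/mol.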